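Put the two secondary alcohols on the board: `C[C@@H:3]([OH:5])[C@H]1CN1` and `C[C@@H:3]([OH:5])CC#N`. What sits on the reacting atoms? In both, C3 carries a methyl group, H3 and the hydroxyl oxygen O5, and O5 carries H5. The one change is the remaining group on C3. On one side it is a ring of three atoms, two carbons and a nitrogen, joined to C3 through a ring carbon: the aziridin-2-yl group. On the other it is a methylene carrying a cyano group: the cyanomethyl group. Either way, the varied group stands directly on an atom that gives up a bond. What must happen in the step? C3-H3 breaks, O5-H5 breaks, H3-H5 forms and C3-O5 rises to a double bond, and the reacting atoms form a ring of four atoms at the transition state.

What would a forecaster expect from the drawings alone? The forecaster reasoned that the hydrogen leaving C3 would carry partial hydride character and that C3 would become electron-poor and carbonyl-like at the saddle point. It reasoned that whatever pulls electrons away from C3 should raise the barrier. The forecaster expected the cyano group to exert that pull from one carbon away and to put the cyanomethyl member on the high side. The forecaster thought that the bent bonds of the small ring could donate a little into C3. It judged the net effect of the ring to be mildly stabilizing for the transition state. It concluded that the aziridin-2-yl member would have the lower barrier and guessed a size for the gap.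

Unless something else is named, an energy here is an electronic energy at ωB97M-V/def2-TZVP on geometries from B3LYP-D3(BJ)/def2-SVP in the gas phase, and a barrier is counted from the minimum at the reactant end of the path. On the ordering of the two members, the blind forecast that the aziridin-2-yl member would have the lower barrier holds: the barrier in electronic energy above the minimum at the reactant end of the path at ωB97M-V/def2-TZVP//B3LYP-D3(BJ)/def2-SVP in the gas phase for the cyanomethyl member, 89.0 kcal/mol, is higher than that for the aziridin-2-yl member, 87.1 kcal/mol. The blind forecast of 2.0 kcal/mol for the gap by which the aziridin-2-yl member would lie below the other, both barriers taken in electronic energy above the minimum at the reactant end of the path at ωB97M-V/def2-TZVP//B3LYP-D3(BJ)/def2-SVP in the gas phase, came out 0.1 kcal/mol too large, which counts as a hit. Going from one member to the other, the barrier in electronic energy above the minimum at the reactant end of the path at ωB97M-V/def2-TZVP//B3LYP-D3(BJ)/def2-SVP in the gas phase of the cyanomethyl member lies 1.9 kcal/mol above that of the aziridin-2-yl member.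

Now the saddle points, bond by bond. The varied group stands on C3. The next bond to ask about is C3-H3. How long is it there? The calculation has C3-H3 at 1.53 Å at the transition state of the aziridin-2-yl member and C3-H3 at 1.50 Å at the transition state of the cyanomethyl member. Before going on, the bond orders are of Wiberg's kind, in the IAO basis, at B3LYP-D3(BJ)/def2-SVP. What about the other bonds of the ring, and how far has each come? The two members are about the same in the H3-H5 distance, the O5-H5 distance, the share of its change in bond order that H3-H5 has made, the share of its change in bond order that C3-H3 has made and the share of its change in bond order that O5-H5 has made, all at the transition state. And inside each member, how do the bonds stand against one another? At the transition state of the aziridin-2-yl member, C3-H3 is further along than H3-H5, and O5-H5 is further along than H3-H5 at the transition state of the aziridin-2-yl member. Likewise, at the transition state of the cyanomethyl member, H3-H5 is less advanced than C3-H3, and at the transition state of the cyanomethyl member, H3-H5 is less advanced than O5-H5. As for the place of the saddle point on the path, the transition state is central in both members.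

Where does each step end? The reaction energy in electronic energy between the minima at the two ends of the path at ωB97M-V/def2-TZVP//B3LYP-D3(BJ)/def2-SVP in the gas phase for the aziridin-2-yl member, 19.4 kcal/mol, is lower than that for the cyanomethyl member, 21.4 kcal/mol.

One last pair of energies for you to set beside the first. The geometries' own method comes to a barrier of 84.4 kcal/mol in electronic energy above the minimum at the reactant end of the path at B3LYP-D3(BJ)/def2-SVP in the gas phase for the aziridin-2-yl member. Beside it stands a barrier of 86.6 kcal/mol in electronic energy above the minimum at the reactant end of the path at B3LYP-D3(BJ)/def2-SVP in the gas phase for the cyanomethyl member.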